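Both molecules are drawn with a four-membered ring: `CC[C@@H:7]1[C:2](=O)[CH:8]=[C:1]1C` for the ethyl member and `C[C:1]1=[CH:8][C:2](=O)[C@H:7]1c1ccco1` for the 2-furyl member. In each, C2 is the carbonyl carbon, C8 is the ring carbon bearing one hydrogen, C1 carries a methyl group and a double bond to C8, and C7 is the saturated ring carbon between C1 and C2. The ring opening of the ethyl member is written `CC[C@@H:7]1[C:2](=O)[CH:8]=[C:1]1C>>CC/[CH:7]=[C:1](\C)[CH:8]=[C:2]=O`, and that of the 2-furyl member `C[C:1]1=[CH:8][C:2](=O)[C@H:7]1c1ccco1>>C/[C:1]([CH:8]=[C:2]=O)=[CH:7]\c1ccco1`. C2-C7 breaks, C1-C7 rises to a double bond, C2-C8 rises to a double bond, and C8-C1 drops to a single bond. The one change is the group on C7, an atom of the breaking bond: an ethyl group in one member, a 2-furyl group in the other.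

From the structures alone, the forecaster reasoned that C7 would flatten from a saturated centre toward an alkene-like carbon. It expected a group on C7 to lower the barrier if it could delocalize into the forming double bond. The furan ring should line up with the forming C1-C7 double bond. The forecaster thought that this conjugation would be partly felt already in the transition state. It argued that the ethyl group would offer no such delocalization. The forecaster concluded that the 2-furyl member would have the lower barrier, and it guessed a definite size for the gap.

Energies are given in electronic energy at ωB97M-V/def2-TZVP//B3LYP-D3(BJ)/def2-SVP in the gas phase, unless something else is named, and a barrier is counted from the minimum at the reactant end of the path. The barrier in electronic energy above the minimum at the reactant end of the path at ωB97M-V/def2-TZVP//B3LYP-D3(BJ)/def2-SVP in the gas phase of the ethyl member lies 5.0 kcal/mol above that of the 2-furyl member. On direction, the blind forecast that the 2-furyl member would have the lower barrier holds: the barrier in electronic energy above the minimum at the reactant end of the path at ωB97M-V/def2-TZVP//B3LYP-D3(BJ)/def2-SVP in the gas phase for the ethyl member, 29.1 kcal/mol, is higher than that for the 2-furyl member, 24.1 kcal/mol. As to the size of the gap, the blind forecast of 3.0 kcal/mol for the gap by which the 2-furyl member would lie below the other, both barriers taken in electronic energy above the minimum at the reactant end of the path at ωB97M-V/def2-TZVP//B3LYP-D3(BJ)/def2-SVP in the gas phase, came out 2.0 kcal/mol too small, which counts as a hit.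

The transition states come next, taken one feature at a time. Bond orders are Wiberg bond orders in the IAO basis and charges are IAO charges, at B3LYP-D3(BJ)/def2-SVP. The transition state is central in both members. The breaking bond C2-C7 is the one that touches the varied position. The two members are about the same in the share of its change in bond order that C2-C7 has made and the charge on C2, all at the transition state. At C7 itself, the charge on C7 at the transition state of the 2-furyl member, -0.25 e, is more negative than that at the transition state of the ethyl member, -0.22 e.

The ends of the path remain. The reaction energy in electronic energy between the minima at the two ends of the path at ωB97M-V/def2-TZVP//B3LYP-D3(BJ)/def2-SVP in the gas phase for the 2-furyl member, 0.2 kcal/mol, is lower than that for the ethyl member, 3.2 kcal/mol. For comparison with the opening figures, the ethyl member has a 26.4 kcal/mol barrier in electronic energy above the minimum at the reactant end of the path at B3LYP-D3(BJ)/def2-SVP in the gas phase for the ethyl member. The 2-furyl member has a 19.1 kcal/mol barrier in electronic energy above the minimum at the reactant end of the path at B3LYP-D3(BJ)/def2-SVP in the gas phase for the 2-furyl member.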